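On seeing `C=C(N)[C:4](=[CH2:1])[C:2](=C)[C:9](C)=O` and `C=C(N)[C:4]([CH2:1][C:9](C)=O)=[C:2]=C`, the forecaster thought of an acetyl group walking from one end of a three-carbon unit to the other. As drawn, the carbonyl carbon C9 is attached to C2 in the reactant and to the methylene carbon C1 in the product. C9-C2 breaks and C9-C1 forms. C4-C1 drops to a single bond, and C2-C4 rises to a double bond, which leaves C2 as the middle carbon of an allene. No bond to hydrogen changes, and the reacting atoms C9, C1, C4 and C2 close a ring of four atoms at the saddle point.

The forecaster reasoned that a migration of this kind, with no help from outside, should be demanding. It reasoned that C9 would have to give up part of both its attachments while it sat between the two termini. The forecaster argued that the amino-bearing group on C4 would push electron density into the carbon framework, and that the ketone would take density up. The forecaster concluded that this push and pull should keep the barrier beneath that of a pure hydrocarbon shift. The forecaster judged the allene product to be the poorer in stability beside the conjugated starting material, so it expected an uphill reaction. From that it inferred a late transition state. Both partial bonds to C9 were expected to be long and close in length, and the breaking one was expected to be somewhat the longer.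

The geometry of the optimised saddle point comes before any energy. In the starting minimum the bond to be given up is an ordinary single bond, C9-C2 at 1.51 Å at the reactant end of the path, and the bond that replaces it ends as C9-C1 at 1.53 Å at the product end of the path. At the saddle point the calculation finds C9-C1 at 2.02 Å at the transition state. On this forming contact, the forecast of 2.15 Å for C9-C1 came out 0.13 Å too long, which counts as a hit. The optimised structure has C9-C2 at 2.02 Å. The forecast of 2.25 Å for C9-C2 came out 0.23 Å too long. The vibration that carries the molecule over the saddle point has a single imaginary frequency of 802i cm-1; of the stretching of the two forming and breaking bonds in the imaginary mode, C9-C1 makes up 52%.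

The height of the saddle point is the next question, and it needs a convention: barriers are counted from the minimum at the reactant end of the path; unless something else is named they are given in electronic energy, in the gas phase, at ωB97M-V/def2-TZVP//B3LYP-D3(BJ)/def2-SVP. The climb from `C=C(N)C(=C)C(=C)C(C)=O` is computed as a barrier in electronic energy above the minimum at the reactant end of the path at ωB97M-V/def2-TZVP//B3LYP-D3(BJ)/def2-SVP in the gas phase that comes to 74.7 kcal/mol. For that quantity, the blind forecast of 39.0 kcal/mol for the barrier in electronic energy above the minimum at the reactant end of the path at ωB97M-V/def2-TZVP//B3LYP-D3(BJ)/def2-SVP in the gas phase came out 35.7 kcal/mol too low. The two minima are separated by a 9.2 kcal/mol reaction energy in electronic energy between the minima at the two ends of the path at ωB97M-V/def2-TZVP//B3LYP-D3(BJ)/def2-SVP in the gas phase.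

What remains is where on the path the saddle point lies, and this is read from the bond orders. Here the bond orders are of Wiberg's kind, in the IAO basis and the charges are IAO charges, at B3LYP-D3(BJ)/def2-SVP. The two bonds to the migrating carbon appear as C9-C1 with a bond order of 0.44 at the transition state and C9-C2 with a bond order of 0.40. The carbon framework beneath them shows C2-C4 with a bond order of 1.28 and C4-C1 with a bond order of 1.23. Expressed as progress, C9-C1 stands at 45% of its change in bond order, while C9-C2 stands at 61% of its change in bond order. On average the two forming and breaking bonds stand at 53% of their change in bond order. As to the position of the saddle point, the blind forecast that the transition state would be late does not hold: this is a central transition state.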